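`[Cl:6][C:7][Cl:3].FC(F)C[C:4]#[CH:1]>>FC(F)C[C:4]1=[CH:1][C:7]1([Cl:6])[Cl:3]`

`[Cl:6][C:7][Cl:3].FC(F)(F)C[C:4]#[CH:1]>>FC(F)(F)C[C:4]1=[CH:1][C:7]1([Cl:6])[Cl:3]`

The two reactions drawn here belong to one class: read from left to right, each is an addition of a singlet carbene to an alkyne (a cyclopropene forms).

The difluoromethyl member and the trifluoromethyl member start from the same carbene, dichlorocarbene: a single carbon, C7, bearing the chlorines Cl6 and Cl3 and nothing else. Their alkynes share the same reacting end as well, a terminal triple bond between C1, which carries a hydrogen, and C4, which carries a methylene group. In both reactions the carbene carbon adds across that triple bond. Two bonds form, C7-C1 and C7-C4, and no bond breaks as drawn. C1-C4, a triple bond in the alkyne, is drawn as a double bond in the product. Cl6 and Cl3 stay on C7. The one group that is changed hangs on the methylene carbon: the difluoromethyl member has a difluoromethyl group there, the trifluoromethyl member a trifluoromethyl group. This group stands on no reacting atom but on a neighbour of one, because the methylene carbon lies between it and C4. Each product is a dichlorocyclopropene. Its ring has three carbon atoms. In that ring, C7 holds both chlorines, C1 keeps its hydrogen, and C4 holds the side chain that ends in the changed group.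

One set of geometries, from B3LYP-D3(BJ)/def2-SVP, serves both levels; two barriers that lie 1.0 kcal/mol or less apart count as too close to call; the zero of both barriers is the separated molecules; the kind of energy and the medium stay the same throughout: electronic energy, in the gas phase.

At M06-2X/def2-TZVP, the difluoromethyl member has a barrier of 2.6 kcal/mol and the trifluoromethyl member one of 3.7 kcal/mol, a gap of 1.1 kcal/mol with the difluoromethyl member as the lower.

The difluoromethyl member comes to a barrier of 3.7 kcal/mol at ωB97M-V/def2-TZVP, the trifluoromethyl member to one of 4.7 kcal/mol, a gap of 1.0 kcal/mol: too close to call.

The change from M06-2X/def2-TZVP to ωB97M-V/def2-TZVP moves the difluoromethyl member's barrier by +1.1 kcal/mol and the trifluoromethyl member's by +1.0 kcal/mol: the gap (the trifluoromethyl member's barrier less the difluoromethyl member's) goes from +1.1 kcal/mol to +1.0 kcal/mol and so moves by 0.1 kcal/mol.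

Across 135 counted pairs of 88 reactions in this class, a gap moves by 0.1 kcal/mol in the median where a barrier moves by 1.8 kcal/mol (sizes alone), and by 0.2 kcal/mol or less in eight pairs of ten; 33 of the pairs have a gap that is called at M06-2X/def2-TZVP: at ωB97M-V/def2-TZVP the order is kept in 27 of these, turned round in none and too close to call in 6; this pair is among those counted.

With a further pair of the class in view, the gap at ωB97M-V/def2-TZVP is estimated as the gap at M06-2X/def2-TZVP, plus or minus 0.2 kcal/mol in eight cases of ten; the barriers themselves move at least twice as far: 1.8 kcal/mol in the median against 0.1 kcal/mol; these numbers are on the change of level alone, not on how true either level is.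

Here the gap moves by 0.1 kcal/mol, which is within the allowance of 0.2 kcal/mol; the pair's order, called at M06-2X/def2-TZVP, comes too close to call at ωB97M-V/def2-TZVP.

How often such an estimate holds was counted on some computed cases of the class; for further cases it may hold less often.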